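Notes to self, starting from the drawing: `O=C(C(F)(F)F)[C:8]1=[CH:9][C@H:5](c2ccccc2)[S:1](=O)(=O)[CH2:6]1>>O=C(C(F)(F)F)[C:8](/[CH:9]=[CH:5]/c1ccccc1)=[CH2:6].O=[S:1]=O`. The ring in the reactant has five members. S1 carries two oxygens and is bonded to both C5 and C6. C5 is the stereocentre and carries a phenyl group and one hydrogen. C6 is a bare methylene. C8 carries the trifluoroacetyl group and is double-bonded to C9, which carries one hydrogen. C5-S1 and C6-S1 break, and sulfur leaves with its two oxygens. C5-C9 rises to a double bond, C8-C6 rises to a double bond, and C9-C8 drops to a single bond.

The step drawn here, read from left to right, is a cheletropic loss of sulfur dioxide from a 3-sulfolene to a diene.

From these structures one would expect a pericyclic process with a single transition state and no intermediate, so the path should run in one stage. The substituents were expected to decide the sequence. Stretching C5-S1 first would develop partial radical or cationic character at a benzylic position, and the phenyl ring should stabilise that by conjugation. Stretching C6-S1 first would put that character on a bare carbon next to C8, and the forecaster thought that less comfortable. The forecaster concluded that C5-S1 would lengthen ahead of C6-S1. It reasoned that the bonds should still be only partially broken at the transition state, so the transition state would be central. It thought that benzylic and acyl activation would trim the intrinsic barrier of a cyclic sulfone.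

Now the path. Convention for these notes: barriers are counted from the minimum at the reactant end of the path; unless something else is named they are given in electronic energy, in the gas phase, at B3LYP-D3(BJ)/def2-SVP. Also, charges are IAO charges and bond orders are Wiberg bond orders in the IAO basis.

Look at the two sulfur bonds, C5-S1 and C6-S1, on the climb: at 50% of the stretch of the path in which the bonds change the electronic energy at B3LYP-D3(BJ)/def2-SVP in the gas phase is 14.3 kcal/mol above the minimum at the reactant end of the path, with C5-S1 at 2.44 Å (bond order 0.29), C6-S1 at 2.02 Å (0.56). Where does the transition state lie? The transition state comes at 57% of the stretch of the path in which the bonds change. The climb comes out as a barrier of 14.7 kcal/mol in electronic energy above the minimum at the reactant end of the path at B3LYP-D3(BJ)/def2-SVP in the gas phase. Next to it stands a barrier of 28.9 kcal/mol in electronic energy above the minimum at the reactant end of the path at ωB97M-V/def2-TZVP//B3LYP-D3(BJ)/def2-SVP in the gas phase. On the height: the blind forecast of 32.0 kcal/mol for the barrier in electronic energy above the minimum at the reactant end of the path at B3LYP-D3(BJ)/def2-SVP in the gas phase came out 17.3 kcal/mol too high. The blind forecast that the transition state would be central holds: judged by how far the bond changes have come, the transition state is central.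

Do C5-S1 and C6-S1 change together or one after the other? The forecast that C5-S1 would change before C6-S1 along the path holds: along the path C5-S1 changes before C6-S1. In numbers, C5-S1 reaches half of its change at 44% of the stretch of the path in which the bonds change. For C6, C6-S1 reaches half of its change at 63% of that stretch. For the shape of the path, the blind forecast that the path would run in one stage holds: along the path the bonds change in one stage.

Back to the same two bonds, C5-S1 and C6-S1, on the far side of the saddle point: at 75% of the stretch of the path in which the bonds change the electronic energy at B3LYP-D3(BJ)/def2-SVP in the gas phase is 11.3 kcal/mol above the minimum at the reactant end of the path, with C5-S1 at 2.71 Å (bond order 0.10), C6-S1 at 2.45 Å (0.20). The point at 75% of that stretch is not the path's end: its energy stands 12.6 kcal/mol above the minimum at the product end of the path. The step has a reaction energy in electronic energy between the minima at the two ends of the path at B3LYP-D3(BJ)/def2-SVP in the gas phase that comes to -1.3 kcal/mol. B3LYP-D3(BJ)/def2-SVP puts this step's reaction energy too low: on the same geometries ωB97M-V/def2-TZVP gives +10.8 kcal/mol. In electronic energy the step is therefore uphill, not downhill.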